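Which bonds change, between which atoms, and what stands at those atoms in the reaction `C[N:1]=[N+:8]=[N-:3].C[C:2]1=[C:6](C)C(=O)OC1=O>>C[N:1]1[N:8]=[N:3][C@:6]2(C)C(=O)OC(=O)[C@:2]12C`?

The step drawn here, read from left to right, is a 1,3-dipolar cycloaddition of an azide to an alkene.

The ring of reacting atoms at the saddle point has five members, N1, N8, N3, C6 and C2, with N1-C2 and N3-C6 as the bonds that form. One molecule is methyl azide, a chain of three nitrogen atoms. N1 carries the methyl group and is drawn with a double bond to N8. N8 is the middle nitrogen, with a formal positive charge, and it has a double bond to N3. N3 is the terminal nitrogen, with a formal negative charge, and it carries no further group.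

The other molecule is dimethylmaleic anhydride, a five-membered ring of C2, C6, two carbonyl carbons and one ring oxygen. The ring oxygen links the two carbonyl carbons, and each carbonyl carbon bears a further oxygen by a double bond. C2 and C6 are joined by the one carbon-carbon double bond of the ring. Each of them carries one methyl group and one carbonyl carbon. Neither alkene carbon bears a hydrogen atom, and the two ends of the alkene carry the same groups as drawn.

Two bonds form: N1-C2 joins the methyl-bearing nitrogen to one alkene carbon, and N3-C6 joins the terminal nitrogen to the other. N1-N8 drops to a single bond, and C2-C6 drops to a single bond. N8-N3 is drawn as a double bond on both sides of the arrow.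

The product is bicyclic: a new five-membered ring with three nitrogen atoms in a row shares C2-C6 with the anhydride ring. C2 and C6 now each bear four singly bonded neighbours and are stereocentres, N1 has three single bonds, and the formal charges are gone.

B3LYP-D3(BJ)/def2-SVP, gas phase, for energies, geometries and harmonic frequencies alike; in this class two molecules meet at the saddle point, and both barriers count from the separated molecules.

Vibrations keep half a quantum each even at absolute zero: the zero-point energy; its change on the way to the saddle point goes into the barrier.

In electronic energy 11.9 kcal/mol, with zero-point energy 13.1 kcal/mol: this reaction's correction comes to +1.2 kcal/mol.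

470 reactions counted for the class: a median correction of +1.1 kcal/mol, four in five between +0.9 kcal/mol and +1.4 kcal/mol.

For a further reaction of the class: its electronic barrier plus 1.1 kcal/mol, margin 0.3 kcal/mol: enough in at least four of five counted reactions.

Here: 11.9 kcal/mol plus 1.1 kcal/mol makes 13.0 kcal/mol, against 13.1 kcal/mol computed: 0.1 kcal/mol apart, inside the margin.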